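`F[C:2]([CH:9]=[CH2:4])=[CH2:8].O=C[C:1](Br)=[CH2:6]`

Six atoms make up the ring in which the bonds change, C1, C4, C9, C2, C8 and C6, and the reaction joins them as drawn: `F[C:2]([CH:9]=[CH2:4])=[CH2:8].O=C[C:1](Br)=[CH2:6]>>O=C[C@@:1]1(Br)[CH2:4][CH:9]=[C:2](F)[CH2:8][CH2:6]1`. One molecule is an open-chain diene with the double bonds C4-C9 and C2-C8, linked by the single bond C9-C2. C4 and C8 are its two methylene ends; of its two inner carbons, C2 bears fluorine and C9 bears hydrogen. The other molecule is an alkene with the double bond C1-C6: C6 is a methylene end, and C1 bears bromine and a formyl group. Two bonds form: C4-C1 joins the diene end next to C9 to the substituted alkene carbon, and C8-C6 joins the diene end next to the fluorine-bearing C2 to the methylene end of the alkene. C4-C9, C2-C8 and C1-C6 drop to single bonds, and C9-C2 rises to a double bond. The new ring has six carbon atoms; its one double bond carries fluorine at C2, and C1 is now a ring carbon holding both bromine and the formyl group. Of this reaction's class 42 reactions are computed by us and summarised on a card (the numbers of one class's reactions, counted together); each is, as drawn, a Diels-Alder reaction; without exception they pair a 2-substituted open-chain diene with a 1,1-disubstituted alkene; where a reaction has more than one path, the card counts the one that puts the dienophile's carbonyl, cyano or nitro group endo (under the diene, towards its two inner carbons) and places the carbon that bears it 1,4 to the diene's substituted carbon on the new ring. The setting: electronic energy, ωB97M-V/def2-TZVP//B3LYP-D3(BJ)/def2-SVP, the gas phase; a barrier is measured from the separated molecules. Eight of ten barriers of the card lie between 12.9 kcal/mol and 18.7 kcal/mol; the median is 16.1 kcal/mol. How far the median of the others carries as an estimate, the members show: left out in turn and given it, they are missed by 1.8 kcal/mol on the mean; for 60% of them it lies within two kcal/mol. Made without this reaction, the estimate is 16.2 kcal/mol. Computed for this reaction itself, the barrier is 16.1 kcal/mol. This reaction's barrier falls inside the span of eight of ten of the card's barriers. At 0.1 kcal/mol too high, the estimate's miss is smaller than the card's mean error of 1.8 kcal/mol. At the saddle point, eight of ten of the card's reactions show C4-C1 at 2.52 Å to 2.87 Å; estimate 2.69 Å, calculation 2.76 Å; eight of ten of the card's reactions show C8-C6 at 1.97 Å to 2.08 Å; estimate 2.02 Å, calculation 2.01 Å. C4-C1 is the longer of the two forming bonds in the card's estimate and in the calculation alike.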